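How high is the barrier of this step, how long are the two changing bonds at the transition state, and what does that transition state look like?

The forecaster could see the structures and the bonds that change, along with the level and the medium; it could see no number of the calculation. The reaction as drawn is `FC(F)(F)c1ccc(/[CH:9]=[CH:1]/[O:4][CH2:8][C:6]#[CH:3])cc1>>FC(F)(F)c1ccc([C@@H:9]([CH:3]=[C:6]=[CH2:8])[CH:1]=[O:4])cc1`. As drawn, from left to right, this step is a propargyl Claisen-type [3,3]-sigmatropic rearrangement to an allene.

In the reactant, C9 carries the aryl ring with its trifluoromethyl group and is double-bonded to C1. C1 is joined to O4, O4 to C8 and C8 to C6, and C6 is triple-bonded to the terminal carbon C3. C9-C3 forms and O4-C8 breaks, so the six atoms C9, C1, O4, C8, C6 and C3 make up the reacting ring. As drawn, C1-O4 rises to a double bond and C9-C1 drops to a single bond, which gives the aldehyde. C8-C6 rises to a double bond and C6-C3 goes from a triple to a double bond, which gives the allene.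

The forecaster argued that the aryl ring on C9 would lose part of its conjugation with the double bond, and that this would raise the barrier slightly. It reasoned that the same ring could stabilise the charge spread over C9 at the transition state. The forecaster thought that the trifluoromethyl group would temper any positive charge there and assist the oxygen side. It concluded that these effects would largely offset each other. The forecaster expected C9-C3 to be long at the transition state and O4-C8 to be the shorter of the two. Both bonds should stand roughly midway between their reactant and product values, and the transition state should be central.

The lengths come next, beginning with the bond that opens. The optimised reactant has an O4-C8 distance of 1.42 Å at the reactant end of the path. At the saddle point the calculation locates an O4-C8 distance of 1.85 Å at the transition state. The forecast of 1.95 Å for O4-C8 was 0.10 Å too long, which counts as a hit.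

For the bond that closes, the optimised product has a C9-C3 distance of 1.51 Å at the product end of the path. The saddle point shows a C9-C3 distance of 2.24 Å at the transition state. The forecast of 2.22 Å for C9-C3 was 0.02 Å too short, which counts as a hit. The path runs in one stage.

Now the height of the climb. Unless something else is named, an energy here is an electronic energy at PBE0-D3(BJ)/def2-TZVP on geometries from B3LYP-D3(BJ)/def2-SVP in the gas phase, and a barrier is counted from the minimum at the reactant end of the path. The step comes with a reaction energy of -20.6 kcal/mol in electronic energy between the minima at the two ends of the path at PBE0-D3(BJ)/def2-TZVP//B3LYP-D3(BJ)/def2-SVP in the gas phase. On the geometries optimised at B3LYP-D3(BJ)/def2-SVP, the saddle point's and those of the minima on both sides, the barrier in electronic energy above the minimum at the reactant end of the path in the gas phase comes to 26.5 kcal/mol at B3LYP-D3(BJ)/def2-SVP, 30.8 kcal/mol at M06-2X/6-311+G(d,p), 32.0 kcal/mol at M06-2X/def2-TZVP, 30.7 kcal/mol at ωB97M-V/def2-TZVP and 27.0 kcal/mol at PBE0-D3(BJ)/def2-TZVP. The blind forecast of 31.0 kcal/mol for the barrier in electronic energy above the minimum at the reactant end of the path at PBE0-D3(BJ)/def2-TZVP//B3LYP-D3(BJ)/def2-SVP in the gas phase was 4.0 kcal/mol too high.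

What remains is the look of the transition state. The bond orders are of Wiberg's kind, in the IAO basis and the charges are IAO charges, at B3LYP-D3(BJ)/def2-SVP. The charges on the atoms of the opening bond start from -0.31 e on O4 at the reactant end of the path and -0.05 e on C8. The saddle point has -0.39 e on O4 at the transition state and -0.12 e on C8. For the two bonds that form and break, the same structure has C9-C3 with a bond order of 0.30 and O4-C8 with a bond order of 0.48. Around C1 it has C1-O4 with a bond order of 1.39 and C9-C1 with a bond order of 1.43. Along the former alkyne it has C8-C6 with a bond order of 1.37 and C6-C3 with a bond order of 2.46. C9-C3 has made 30% of its change in bond order, and O4-C8 has made 49% of its change in bond order. On average the two forming and breaking bonds stand at 39% of their change in bond order. The blind forecast that the transition state would be central does not hold: the transition state is early.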